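Take `C[C:7]#[C:1]N.C[CH2:5][CH2:4][NH2:6]>>[NH:6]=[CH2:4].C/[CH:7]=[C:1](\N)[CH2:5]C`. The alkyne carbon C1 bears an amino group, and its neighbour C7 bears a methyl group. In the amine, N6 carries H6 and is joined to C4, and C5, the next carbon along the chain, bears a methyl group. Two bonds form, H6-C7 and C5-C1, and two break, N6-H6 and C4-C5. C4-N6 rises to a double bond, and the triple bond C1-C7 becomes a double bond as drawn. The reacting atoms H6, N6, C4, C5, C1 and C7 form a ring of six atoms at the transition state.

What should happen in this ring? The forecaster reasoned that the nitrogen on C1 would push electron density onto C7. It reasoned that H6 would therefore pass from N6 to C7 ahead of the carbon shift, so N6-H6 should change before C4-C5. Positive character at C1 would then pull C5 across as C4-C5 gave way. The forecaster reasoned that breaking C4-C5 would be costly and that the gain from the two products would be modest. The barrier was expected to reflect that cost. The forecaster expected a late transition state with C4-C5 stretched and H6 largely transferred. The forecaster reasoned that the path should run in two stages because the hydrogen transfer and the carbon shift would be timed so differently.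

Now to the calculation. The level is B3LYP-D3(BJ)/def2-SVP in the gas phase and the energies are given in electronic energy, unless something else is named; a barrier is counted from the complex of the two partners. The charges are IAO charges and the bond orders are of Wiberg's kind, in the IAO basis.

Where does the transition state lie? The transition state comes at 41% of the stretch of the path in which the bonds change. For the bonds around H6 and C5, at 41% of the stretch of the path in which the bonds change the electronic energy at B3LYP-D3(BJ)/def2-SVP in the gas phase is 85.4 kcal/mol above the complex of the two partners, with H6-C7 at 1.21 Å (bond order 0.63), C5-C1 at 2.51 Å (0.28), N6-H6 at 1.51 Å (0.27), C4-C5 at 2.17 Å (0.46). The blind forecast that the transition state would be late does not hold: the four forming and breaking bonds have made 55% of their change in bond order at the transition state, on average: by that measure (under 40% early, over 60% late) it is central; where it lies on the way, in per cent of the stretch, is another measure.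

How high is this saddle point? The climb comes out as a barrier in electronic energy above the complex of the two partners at ωB97M-V/def2-TZVP//B3LYP-D3(BJ)/def2-SVP in the gas phase that comes to 95.2 kcal/mol. Beside it stands a barrier in electronic energy above the complex of the two partners at B3LYP-D3(BJ)/def2-SVP in the gas phase that comes to 85.4 kcal/mol. The blind forecast of 48.0 kcal/mol for the barrier in electronic energy above the complex of the two partners at B3LYP-D3(BJ)/def2-SVP in the gas phase lies 37.4 kcal/mol under the calculated value.

Do the four bonds change together or one after the other? N6-H6 reaches half of its change at 35% of the stretch of the path in which the bonds change, and H6-C7 reaches half of its change at 36% of that stretch. C4-C5 reaches half of its change at 39% of that stretch, and C5-C1 reaches half of its change at 53% of that stretch. On the timing, the blind forecast that N6-H6 would change before C4-C5 along the path stays open: the calculation does not settle it. Now take C5-C1 as the yardstick. At the transition state, H6-C7 is further along than C5-C1, and N6-H6 is further along than C5-C1 at the transition state. Likewise, at the transition state, C4-C5 is further along than C5-C1.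

Turning to C5-C1 and C4-C5 once more, at 99% of the stretch of the path in which the bonds change the electronic energy at B3LYP-D3(BJ)/def2-SVP in the gas phase is 21.1 kcal/mol above the complex of the two partners, with H6-C7 at 1.09 Å (bond order 0.89), C5-C1 at 1.72 Å (0.94), N6-H6 at 1.91 Å (0.05), C4-C5 at 2.67 Å (0.02). At 99% of that stretch the path is not yet at its end: the energy there lies 39.1 kcal/mol above the minimum at the product end of the path. The calculation gives a reaction energy in electronic energy between the minima at the two ends of the path at B3LYP-D3(BJ)/def2-SVP in the gas phase that comes to -18.0 kcal/mol.

Does the path run in one stage or in two? The blind forecast that the path would run in two stages does not hold: the path runs in one stage.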